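Question: for the addition of `[CH2:4]=[CH:3][C:6](=[CH2:1])C1CC1` to `O=C/[CH:7]=[CH:8]/Cl`, how high is the barrier, and what does that number depend on?

Start from the drawn structures. In the diene, C6 bears a cyclopropyl group and is joined to the methylene end C1 and to C3, which carries the other methylene end C4. In the second molecule, C7 bears the aldehyde group and C8 bears chlorine. The new bonds C4-C8 and C1-C7 close a ring of six atoms. C3-C6 rises to a double bond. C4-C3, C6-C1 and C8-C7 each drop to a single bond. The product is `O=C[C@H]1CC(C2CC2)=CC[C@@H]1Cl`, and the transition state treated is the endo one, with the aldehyde's carbonyl group s-cis to the C8-C7 double bond.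

The forecaster reasoned that the aldehyde group makes its molecule a good acceptor partner. It reasoned that the cyclopropyl group acts as a donor on the diene, so that the pair should be fairly well matched. The chlorine on C8 was expected to help little and to add some cost. For the reaction energy, the forecaster argued that turning two pi bonds into two sigma bonds should release much energy, and it thought that the neighbouring substituents and the lost conjugation would take a little of that away.

A convention comes before any energy: energies are given in electronic energy at ωB97M-V/def2-TZVP//B3LYP-D3(BJ)/def2-SVP in the gas phase, unless something else is named, and a barrier is counted from the separated molecules. For this saddle point the calculation gives a barrier of 16.4 kcal/mol in electronic energy above the separated molecules at ωB97M-V/def2-TZVP//B3LYP-D3(BJ)/def2-SVP in the gas phase. On the height of the climb, the blind forecast of 17.5 kcal/mol for the barrier in electronic energy above the separated molecules at ωB97M-V/def2-TZVP//B3LYP-D3(BJ)/def2-SVP in the gas phase lies 1.1 kcal/mol over the calculated value and counts as a hit. The overall change is a -48.5 kcal/mol reaction energy in electronic energy between the separate, relaxed molecules of the two sides at ωB97M-V/def2-TZVP//B3LYP-D3(BJ)/def2-SVP in the gas phase. The blind forecast of -36.0 kcal/mol for the reaction energy in electronic energy between the separate, relaxed molecules of the two sides at ωB97M-V/def2-TZVP//B3LYP-D3(BJ)/def2-SVP in the gas phase lies 12.5 kcal/mol over the calculated value.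

Now the kind of energy. With the vibrational ground level included, going from electronic energy to electronic energy with zero-point energy at B3LYP-D3(BJ)/def2-SVP in the gas phase raises the barrier, counted from the separated molecules, by 1.8 kcal/mol. The enthalpy of activation is the difference in heat content between the transition state and the starting molecules, thermal terms included. For it, going from electronic energy to enthalpy at B3LYP-D3(BJ)/def2-SVP in the gas phase moves the barrier, counted from the separated molecules, by 0.9 kcal/mol, which counts as about the same. One step further, going from electronic energy to free energy (harmonic, 1 atm) at B3LYP-D3(BJ)/def2-SVP in the gas phase raises the barrier, counted from the separated molecules, by 15.4 kcal/mol. With the other treatment of the low modes the result is a barrier of 32.4 kcal/mol in free energy (low modes after Grimme, 1 atm) above the separated molecules at ωB97M-V/def2-TZVP//B3LYP-D3(BJ)/def2-SVP in the gas phase. Changing the standard state leaves a barrier of 29.9 kcal/mol in free energy (harmonic, 1 M) above the separated molecules at ωB97M-V/def2-TZVP//B3LYP-D3(BJ)/def2-SVP in the gas phase.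

Finally the level of theory, on unchanged geometries: the barrier in electronic energy above the separated molecules in the gas phase, always with the saddle point and the minima on both sides as optimised at B3LYP-D3(BJ)/def2-SVP, comes to 8.6 kcal/mol at B3LYP-D3(BJ)/def2-SVP, 13.8 kcal/mol at B3LYP-D3(BJ)/def2-TZVP, 16.2 kcal/mol at ωB97X-D/6-311+G(d,p), 13.4 kcal/mol at ωB97X-D/def2-SVP and 16.4 kcal/mol at ωB97M-V/def2-TZVP.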